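`C[C:4](=[S:9])[O:8][c:1]1cccc(-c2ccccc2)c1`

The bond to make is C1-S9 and the bond to break is C1-O8, and the reaction that asks for both is `C[C:4](=[S:9])[O:8][c:1]1cccc(-c2ccccc2)c1>>C[C:4]([S:9][c:1]1cccc(-c2ccccc2)c1)=[O:8]`. As drawn, from left to right, this step is a 1,3 shift of an aryl group from oxygen to sulfur in O-aryl thiono compounds.

Read the left side atom by atom. C1 is a carbon of a benzene ring, and that ring carries a phenyl group at the meta position, two ring bonds away from C1. O8 joins C1 to C4. C4 carries a methyl group and a double bond to S9, and S9 has no other partner. On the right side, C1 is bonded to S9, S9 is bonded to C4, and C4 has its double bond to O8. The methyl group stays on C4, and both rings stay as drawn. Sulfur starts with one partner, C4, and ends with two, C4 and C1. Oxygen starts with two partners, C4 and C1, and ends tied to C4 alone. Between the two sides, O8-C4 rises to a double bond and C4-S9 drops to a single bond.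

A chemist reading this scheme wants two things from the calculation: what the move costs in energy, and what the atoms around C1 are doing at the top. Two conventions come along with the numbers. What follows is electronic energy at B3LYP-D3(BJ)/def2-SVP in the gas phase, with each barrier counted from the minimum at the reactant end of the path, wherever nothing else is named. The bond orders are of Wiberg's kind, in the IAO basis. Along the path the bonds change in one stage.

What do C1, S9 and O8 look like partway up the path? The point at 27% of the stretch of the path in which the bonds change has an electronic energy at B3LYP-D3(BJ)/def2-SVP in the gas phase of 33.3 kcal/mol above the minimum at the reactant end of the path, with 2.43 Å for C1-S9 (bond order 0.22), 1.65 Å for C1-O8 (0.74).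

How high is the barrier for the whole step? The calculation finds a barrier that comes to 42.1 kcal/mol in electronic energy above the minimum at the reactant end of the path at B3LYP-D3(BJ)/def2-SVP in the gas phase. Beside it stands a barrier that comes to 43.8 kcal/mol in electronic energy above the minimum at the reactant end of the path at ωB97M-V/def2-TZVP//B3LYP-D3(BJ)/def2-SVP in the gas phase.

Where does the transition state lie? 49% of the stretch of the path in which the bonds change lies before the transition state. Judged by how far the bond changes have come at the transition state, 54% on average (under 40% early, over 60% late), the transition state is central; the per cent of the stretch says where it lies on the way, which is another measure.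

Now look at C1-S9 and C1-O8 again: the point at 51% of the stretch of the path in which the bonds change has an electronic energy at B3LYP-D3(BJ)/def2-SVP in the gas phase of 42.1 kcal/mol above the minimum at the reactant end of the path, with 2.29 Å for C1-S9 (bond order 0.55), 1.89 Å for C1-O8 (0.41). The point at 51% of that stretch is not the path's end: its energy stands 52.6 kcal/mol above the minimum at the product end of the path. The step as a whole has a -10.5 kcal/mol reaction energy in electronic energy between the minima at the two ends of the path at B3LYP-D3(BJ)/def2-SVP in the gas phase.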